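Student: the same two molecules can join in two orientations, so which bonds does each orientation make, and how high is each barrier?

Tutor: Begin with what the two paths share. The starting molecules are `CC(C)(C)[N+:3](=[CH2:9])[O-:1]` and `Cl[C:4]#[CH:6]`. In the first, N3 carries the tert-butyl group, a formal positive charge and a double bond to the methylene carbon C9, while O1 carries the formal negative charge. In the second, a triple bond joins C4, which bears the chlorine, to C6, which bears a hydrogen. In both paths C9 and O1 each bond to one alkyne carbon. At the transition state the reacting atoms form a ring of five atoms in both paths. In both, C9-N3 drops to a single bond and C4-C6 drops to a double bond.

Now the fork. On the substituted carbon at carbon path, written `CC(C)(C)[N+:3](=[CH2:9])[O-:1].Cl[C:4]#[CH:6]>>CC(C)(C)[N:3]1[CH2:9][C:4](Cl)=[CH:6][O:1]1`, the new bonds are C9-C4 and O1-C6, and the chlorine ends up next to the methylene group in `CC(C)(C)N1CC(Cl)=CO1`. On the substituted carbon at oxygen path, written `CC(C)(C)[N+:3](=[CH2:9])[O-:1].Cl[C:4]#[CH:6]>>CC(C)(C)[N:3]1[CH2:9][CH:6]=[C:4](Cl)[O:1]1`, the new bonds are C9-C6 and O1-C4, and the chlorine ends up on the carbon next to the ring oxygen in `CC(C)(C)N1CC=C(Cl)O1`. Three questions are open. How far have the new bonds come at each saddle point? Do the two bonds of one path keep pace? How high is each barrier?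

A word on the measure: the bond orders are of Wiberg's kind, in the IAO basis, at B3LYP-D3(BJ)/def2-SVP. Take the substituted carbon at carbon path: C9-C4 has covered 34% of the way to its product bond order at the transition state of the substituted carbon at carbon path, and O1-C6 has covered 26% of the way to its product bond order. The same saddle point shows a synchronicity of 0.87 at the transition state of the substituted carbon at carbon path.

Turn to the substituted carbon at oxygen path: C9-C6 has covered 31% of the way to its product bond order at the transition state of the substituted carbon at oxygen path, and O1-C4 has covered 27% of the way to its product bond order. On the pace of this pair, at the transition state of the substituted carbon at oxygen path, C9-C6 and O1-C4 are about equally far along. This saddle point shows a synchronicity of 0.92 at the transition state of the substituted carbon at oxygen path.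

Where on the way from reactants to products do these saddle points lie? In the calculation, the transition state is early in both paths. Setting the two side by side, the mean share of their change in bond order that the two forming bonds have made at the transition state of the substituted carbon at carbon path, 30%, and that at the transition state of the substituted carbon at oxygen path, 29%, are about the same.

Now the energies need a convention: barriers are counted from the separated molecules; unless something else is named they are given in electronic energy, in the gas phase, at ωB97M-V/def2-TZVP//B3LYP-D3(BJ)/def2-SVP. With the common zero fixed, the calculation finds that going from the substituted carbon at carbon path to the substituted carbon at oxygen path lowers the barrier in electronic energy above the separated molecules at ωB97M-V/def2-TZVP//B3LYP-D3(BJ)/def2-SVP in the gas phase by 1.3 kcal/mol, from 13.1 kcal/mol to 11.8 kcal/mol. As for the verdict, the substituted carbon at oxygen path is favoured over the substituted carbon at carbon path, of the paths computed.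

What about the products? For the two rings, the reaction energy in electronic energy between the separate, relaxed molecules of the two sides at ωB97M-V/def2-TZVP//B3LYP-D3(BJ)/def2-SVP in the gas phase on the substituted carbon at carbon path, -54.1 kcal/mol, is higher than that on the substituted carbon at oxygen path, -55.5 kcal/mol.

One check remains, the barriers at the level of the geometries themselves: the barrier in electronic energy above the separated molecules at B3LYP-D3(BJ)/def2-SVP in the gas phase on the substituted carbon at carbon path, 8.2 kcal/mol, and that on the substituted carbon at oxygen path, 7.6 kcal/mol, are about the same.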